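`CC(C)C/[CH:6]=[CH:5]/[CH2:7][N+:2](C)(C)[O-:9]>>CC(C)C[C@H:6]([CH:5]=[CH2:7])[O:9][N:2](C)C`

`C[N+:2](C)([O-:9])[CH2:7]/[CH:5]=[CH:6]/C1CC1>>C[N:2](C)[O:9][C@@H:6](C1CC1)[CH:5]=[CH2:7]`

As drawn, from left to right, either reaction is a [2,3]-Meisenheimer rearrangement of an allylic amine oxide.

One change between the two drawings, the group on C6: an isobutyl group in the isobutyl member, a cyclopropyl group in the cyclopropyl member. The isobutyl group is an open, branched chain of four carbons, joined through its methylene end. The cyclopropyl group is a ring of three carbons, joined through one ring carbon. The rest of the two drawings is shared. Each reactant is an amine oxide: N2 carries a positive formal charge and bears two methyl groups, C7 and O9, and O9 carries a negative formal charge. C7 is a methylene joined to C5, and C5 and C6 share a trans double bond. Bond changes, the same in both members: C6-O9 forms, C7-N2 breaks, C6-C5 drops to a single bond, and C5-C7 rises to a double bond. Worth keeping in mind where the varied group stands: directly on C6, an atom that gains a bond. Each product is neutral, with no formal charges left: N2 bears two methyl groups and O9, and O9 is bonded to C6. C6 is now a stereocentre carrying a hydrogen, O9, the varied group and a vinyl group made of C5 and C7.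

The barriers are given in electronic energy, all of them at B3LYP-D3(BJ)/def2-SVP; a gap is called only where it is larger than 1.0 kcal/mol; both members' barriers are counted from the reactant at its lowest located minimum; both media use one set of geometries, optimised in the gas phase. In the gas phase the calculation gives 11.9 kcal/mol for the isobutyl member and 9.9 kcal/mol for the cyclopropyl member: the two lie 2.0 kcal/mol apart, and the cyclopropyl member has the lower barrier. The isobutyl member's barrier stands at 14.2 kcal/mol and the cyclopropyl member's at 12.6 kcal/mol in a conductor-like polarizable continuum model of toluene, a gap of 1.6 kcal/mol with the cyclopropyl member as the lower. Set against the gas phase, the conductor-like model of toluene moves the isobutyl member's barrier by +2.3 kcal/mol and the cyclopropyl member's by +2.7 kcal/mol; taken as the cyclopropyl member's barrier less the isobutyl member's, the gap is -2.0 kcal/mol in the gas phase and -1.6 kcal/mol in the conductor-like model of toluene, a move of 0.4 kcal/mol. Across 128 counted pairs of 81 reactions in this class, by size, the median move is 2.4 kcal/mol for a barrier and 0.5 kcal/mol for a gap, and eight gaps of ten move by 0.8 kcal/mol or less; of the 64 pairs whose gap is called in the gas phase, the order in the conductor-like model of toluene is the same in 60, the reverse in none and too close to call in 4; this pair is one of those counted. If a further pair of this class is in question, what the gap is in the gas phase serves as the estimate in the conductor-like model of toluene, and eight of ten stay within 0.8 kcal/mol of that; against a gap's 0.5 kcal/mol, a barrier's own median move is 2.4 kcal/mol: twice as much or more; these numbers leave aside how near the continuum model comes to the truth. The gap of this pair moves by 0.4 kcal/mol, which lies within the 0.8 kcal/mol that covers eight cases of ten; the order of the two holds, with the cyclopropyl member the lower in the gas phase as in the conductor-like model of toluene.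

How often such an estimate holds was counted on some computed cases of the class; for further cases it may hold less often.

The gas-phase barriers are better taken from ωB97M-V/def2-TZVP, which on the same geometries gives 21.0 kcal/mol for the isobutyl member and 20.1 kcal/mol for the cyclopropyl member. By those values the two barriers are too close to rank. In toluene, by the same solvent shifts as above, they become 23.3 kcal/mol for the isobutyl member and 22.8 kcal/mol for the cyclopropyl member, so there the two barriers are too close to rank.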